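`C[N+:2](C)([C@H:5](c1cc(F)cc(F)c1)[CH:8]=[CH2:3])[O-:7]>>C[N:2](C)[O:7][CH2:3]/[CH:8]=[CH:5]/c1cc(F)cc(F)c1`

`COC(OC)[C@H:5]([CH:8]=[CH2:3])[N+:2](C)(C)[O-:7]>>COC(OC)/[CH:5]=[CH:8]/[CH2:3][O:7][N:2](C)C`

Read from left to right, both reactions drawn here are of one class: each is a [2,3]-Meisenheimer rearrangement of an allylic amine oxide.

One group separates the two drawings: the substituent on C5 is a difluorinated benzene ring, joined through its ring carbon between the two unsubstituted ortho positions, in the 3,5-difluorophenyl member, and an acetal carbon bearing two methoxy groups and one hydrogen in the dimethoxymethyl member. Everything else in the two starting molecules is identical. Each is a tertiary amine oxide. N2 carries a formal positive charge, two methyl groups, the oxygen O7 with its formal negative charge, and the carbon C5. C5 is a stereocentre bearing one hydrogen, the varied group and a vinyl unit, whose inner carbon is C8 and whose terminal methylene carbon is C3.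

The same bonds change in both reactions. C3-O7 forms and C5-N2 breaks. In the drawn structures, C3-C8 drops to a single bond and C8-C5 rises to a double bond. The varied group sits directly on C5, a reacting atom and one end of the bond that breaks.

Each product is a neutral O-allyl hydroxylamine. The nitrogen-oxygen bond stays in place, N2 keeps its two methyl groups, and O7 is now attached to the methylene carbon C3. The new alkene is drawn trans, and the varied group stands on its C5 end.

The energies at both levels rest on the geometries optimised at B3LYP-D3(BJ)/def2-SVP; both members' barriers are counted from the reactant at its lowest located minimum; which barrier is the lower is said only for gaps over 1.0 kcal/mol; the barriers are given in electronic energy, in the gas phase.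

At B3LYP/def2-SVP one finds a barrier of 6.1 kcal/mol for the 3,5-difluorophenyl member and of 9.5 kcal/mol for the dimethoxymethyl member; between the two lies a gap of 3.4 kcal/mol, the 3,5-difluorophenyl member being the lower.

The 3,5-difluorophenyl member's barrier stands at 6.1 kcal/mol and the dimethoxymethyl member's at 8.9 kcal/mol at B3LYP-D3(BJ)/def2-SVP; the gap is 2.8 kcal/mol, and the lower barrier is the 3,5-difluorophenyl member's.

From B3LYP/def2-SVP to B3LYP-D3(BJ)/def2-SVP the 3,5-difluorophenyl member's barrier moves by 0.0 kcal/mol and the dimethoxymethyl member's by -0.6 kcal/mol; the gap between the two, counted as the dimethoxymethyl member's barrier less the 3,5-difluorophenyl member's, changes from +3.4 kcal/mol to +2.8 kcal/mol, by 0.6 kcal/mol.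

Across 68 counted pairs of 48 reactions in this class, a single barrier moves by a median of 0.7 kcal/mol, the gap of a pair by a median of 0.4 kcal/mol, signs left aside; eight of ten gaps stay within 0.6 kcal/mol; the order that is called at B3LYP/def2-SVP, in 39 pairs, stands at B3LYP-D3(BJ)/def2-SVP in 33, is turned round in none and is too close to call in 6; the count takes in this pair too.

Turning to a further pair of the class, take the gap at B3LYP/def2-SVP as the estimate of the gap at B3LYP-D3(BJ)/def2-SVP, usually to within 0.6 kcal/mol; the barriers themselves move somewhat further: 0.7 kcal/mol in the median against 0.4 kcal/mol, less than twice as far; what is counted is what the change of level does to a pair's gap, not the error of either level.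

Worked on this pair: a move of 0.6 kcal/mol, within the allowance of 0.6 kcal/mol; the pair's order holds: the 3,5-difluorophenyl member has the lower barrier at B3LYP/def2-SVP and at B3LYP-D3(BJ)/def2-SVP.

How often such an estimate holds was counted on some computed cases of the class; for further cases it may hold less often.

With the geometries unchanged, a better level, ωB97M-V/def2-TZVP, gives barriers of 14.4 kcal/mol for the 3,5-difluorophenyl member and 19.9 kcal/mol for the dimethoxymethyl member.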